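Faced with `COC(OC)[C:3](/[CH:5]=[N:8]/C)=[CH:7]/[O:9][C:6](C)=O>>COC(OC)/[C:3](=[CH:5]/[N:8](C)[C:6](C)=O)[CH:7]=[O:9]`, the forecaster thought of the lone pair on N8 attacking the carbonyl carbon C6 as the bond from C6 to O9 lengthened. As drawn, from left to right, this step is a 1,5-shift of an acyl group from oxygen to nitrogen.

Read off the drawing, the reactant carries an acetyl group on O9, and O9 stands on C7. C7 is doubly bonded to C3, C3 is singly bonded to C5, and C5 is doubly bonded to N8, which bears a methyl group. C3 also bears a dimethyl acetal group, drawn alike on both sides of the arrow. N8-C6 forms and O9-C6 breaks. The drawn product shows the shift along the chain: C5-C3 rises to a double bond, C7-O9 rises to a double bond, N8-C5 drops to a single bond and C3-C7 drops to a single bond. The acetyl carbonyl stays on C6, and C7 ends as an aldehyde carbon.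

The forecaster reasoned that the double bonds would shift during the attack at C6. It pictured C6 as a tetrahedral-like carbon flanked by the incoming nitrogen and the departing oxygen. The forecaster judged the imine nitrogen to be only a moderate nucleophile. The forecaster argued that the enol oxygen had to depart from a carbonyl carbon, and it expected a barrier above those of simple pericyclic shifts but below that of an intermolecular exchange. The forecaster assumed a small entropy cost, since the step would stay within one molecule. For the geometry, the forecaster expected a fairly symmetric carbon, with the forming bond to nitrogen partly made and the breaking bond to oxygen stretched. The forecaster concluded that bond-making and bond-breaking would be roughly balanced, and that the transition state would be central.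

Turning to the calculation, what follows is free energy (low modes after Grimme, 1 atm) at ωB97M-V/def2-TZVP on geometries from B3LYP-D3(BJ)/def2-SVP in the gas phase wherever nothing else is named, with each barrier counted from the minimum at the reactant end of the path. The optimised saddle point has a single imaginary frequency of 321i cm-1. To reach it, the molecule must pass a barrier in free energy (low modes after Grimme, 1 atm) above the minimum at the reactant end of the path at ωB97M-V/def2-TZVP//B3LYP-D3(BJ)/def2-SVP in the gas phase that comes to 10.3 kcal/mol. The blind forecast of 27.0 kcal/mol for the barrier in free energy (low modes after Grimme, 1 atm) above the minimum at the reactant end of the path at ωB97M-V/def2-TZVP//B3LYP-D3(BJ)/def2-SVP in the gas phase was 16.7 kcal/mol too high. For the step as a whole, the calculation reports a reaction energy of -6.0 kcal/mol in free energy (low modes after Grimme, 1 atm) between the minima at the two ends of the path at ωB97M-V/def2-TZVP//B3LYP-D3(BJ)/def2-SVP in the gas phase.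

The geometry at C6 comes next. The incoming bond appears as N8-C6 measuring 1.87 Å at the transition state; the forecast of 1.85 Å for N8-C6 was 0.02 Å too short, which counts as a hit. The product has N8-C6 measuring 1.41 Å at the product end of the path. The departing bond starts from O9-C6 measuring 1.38 Å at the reactant end of the path. The saddle point then has O9-C6 measuring 1.54 Å at the transition state. The forecast of 1.75 Å for O9-C6 was 0.21 Å too long. The motion across the saddle point divides as well: N8-C6 makes up 81% of the stretching of the two forming and breaking bonds in the imaginary mode, and O9-C6 makes up 19% of the stretching of the two forming and breaking bonds in the imaginary mode.

Charges are IAO charges and bond orders are Wiberg bond orders in the IAO basis, at B3LYP-D3(BJ)/def2-SVP. The reacting atoms carry charges, with N8 with a charge of -0.28 e at the reactant end of the path and then N8 with a charge of -0.18 e at the transition state. The acetyl carbon appears as C6 with a charge of 0.55 e at the reactant end of the path and then C6 with a charge of 0.51 e at the transition state. The oxygen end of the shift has O9 with a charge of -0.32 e at the reactant end of the path and then O9 with a charge of -0.35 e at the transition state.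

The bonds at C6 come out with N8-C6 with a bond order of 0.44 and O9-C6 with a bond order of 0.70. Along the chain, the structure has C5-C3 with a bond order of 1.19 and C7-O9 with a bond order of 1.24. Beside them stand N8-C5 with a bond order of 1.67 and C3-C7 with a bond order of 1.55. Along the path the bonds change in one stage. In terms of progress, N8-C6 has made 40% of its change in bond order at the transition state, and O9-C6 has made 29% of its change in bond order. On average the two forming and breaking bonds stand at 34% of their change in bond order. On the position of the saddle point along the path, the blind forecast that the transition state would be central does not hold: this is an early transition state.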